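`c1csc([C:4]#[N+:7][O-:8])c1.C[C:9]#[C:5]Br`

Start with what sits on the reacting atoms. C4 carries a thiophene ring, attached through the ring carbon next to sulfur, and a triple bond joins C4 to N7. N7 bears a formal plus charge and is bonded to O8, which bears a formal minus charge. The second molecule is a short alkyne: C9 carries a methyl group, C5 carries a bromine, and a triple bond joins C9 to C5.

Written out, the reaction is `c1csc([C:4]#[N+:7][O-:8])c1.C[C:9]#[C:5]Br>>C[c:9]1[c:4](-c2cccs2)[n:7][o:8][c:5]1Br`. As drawn, from left to right, this step is a 1,3-dipolar cycloaddition of a nitrile oxide to an alkyne.

Two bonds form, C4-C9 and O8-C5. The bromine-bearing C5 ends up bonded to O8, and the methyl-bearing C9 ends up bonded to C4. Nothing leaves: every atom of the two starting molecules is in the product. In the drawn product, C4, N7, O8, C5 and C9 make up a ring of five atoms. C5 keeps its bromine, C9 keeps its methyl group, and the thiophene ring stays on C4.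

For a chemist who wants this ring, the next thing is the path itself. Unless the sentence names something else, read every energy as electronic energy at B3LYP-D3(BJ)/def2-SVP in the gas phase and every barrier as measured from the complex of the two partners. The bond orders are of Wiberg's kind, in the IAO basis.

The atoms to watch are C4 and C9 on one side, O8 and C5 on the other. 1% into the stretch of the path in which the bonds change, the electronic energy at B3LYP-D3(BJ)/def2-SVP in the gas phase stands at 14.4 kcal/mol above the complex of the two partners; C4-C9 is 2.56 Å long (bond order 0.06), O8-C5 is 2.50 Å long (0.06).

Next comes the cost of the step. How high is the climb to the transition state? The calculation gives a barrier that comes to 19.0 kcal/mol in electronic energy above the complex of the two partners at B3LYP-D3(BJ)/def2-SVP in the gas phase. Beside it stands a barrier that comes to 21.1 kcal/mol in electronic energy above the complex of the two partners at ωB97M-V/def2-TZVP//B3LYP-D3(BJ)/def2-SVP in the gas phase.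

Where on the path does the transition state lie? The transition state lies at 24% of the stretch of the path in which the bonds change. What are the distances between C4 and C9 and between O8 and C5 at that point? 24% into the stretch of the path in which the bonds change, the electronic energy at B3LYP-D3(BJ)/def2-SVP in the gas phase stands at 19.0 kcal/mol above the complex of the two partners; C4-C9 is 2.28 Å long (bond order 0.23), O8-C5 is 2.29 Å long (0.20). How does the calculation grade that position? Early or late is judged here by the bond orders: on average the two forming bonds have come 18% of their way at the transition state (early under 40%, late over 60%), which makes it early; the place on the way, in per cent of the stretch, is a second measure. Along the path the bonds change in one stage.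

Now the same two pairs, C4 with C9 and O8 with C5, at a point beyond the transition state. 51% into the stretch of the path in which the bonds change, the electronic energy at B3LYP-D3(BJ)/def2-SVP in the gas phase stands at 6.6 kcal/mol above the complex of the two partners; C4-C9 is 1.94 Å long (bond order 0.64), O8-C5 is 2.03 Å long (0.50).

The path goes on beyond the point at 51% of that stretch: the energy there is still 81.2 kcal/mol above the minimum at the product end of the path. In the calculation, the step as a whole has a reaction energy that comes to -74.6 kcal/mol in electronic energy between the minima at the two ends of the path at B3LYP-D3(BJ)/def2-SVP in the gas phase.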